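A: Start with the bonds. In `CC/[CH:1]=[CH:7]\[O:2][CH2:6]/[CH:9]=[CH:8]/C` the new bond is C1-C8, which forms between the two outer alkene carbons. The bond O2-C6 breaks.

B: And the four bonds between them?

A: C7-O2 rises to a double bond, and so the aldehyde appears. C6-C9 rises to a double bond as well and gives the terminal vinyl group. C1-C7 drops to a single bond. C9-C8 drops to a single bond. The product is `CC[C@@H:1]([C@H:8](C)[CH:9]=[CH2:6])[CH:7]=[O:2]`.

B: So C1 and C8 both become stereocentres, each carrying its alkyl group. What shape does the saddle point take?

A: The reacting atoms C1, C7, O2, C6, C9 and C8 form a ring of six atoms at the saddle point, and the calculation finds it as a boat.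

B: Fine. Before any energy, I want the convention.

A: For everything that comes now, the level is B3LYP-D3(BJ)/def2-SVP in the gas phase and the energies are given in electronic energy, unless something else is named; a barrier is counted from the reactant at its lowest located minimum. The saddle point and the minima on both sides were optimised there, and each other level is a single point on those geometries.

B: Then my questions are these. How far does the barrier of this one step differ when the level is changed? Which way does each change go? Does the reaction energy differ too?

A: Shifts before barriers, then. Take the other hybrid of the same family to begin with: in electronic energy in the gas phase, the change from B3LYP-D3(BJ)/def2-SVP to B3LYP/6-31G(d)//B3LYP-D3(BJ)/def2-SVP raises the barrier, counted from the reactant at its lowest located minimum, by 3.1 kcal/mol.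

B: And the remaining level?

A: There, in electronic energy in the gas phase, the change from B3LYP-D3(BJ)/def2-SVP to M06-2X/6-311+G(d,p)//B3LYP-D3(BJ)/def2-SVP raises the barrier, counted from the reactant at its lowest located minimum, by 6.3 kcal/mol.

B: Now the barriers themselves, in the same order of levels.

A: For this boat saddle point, on the geometries optimised at B3LYP-D3(BJ)/def2-SVP, the saddle point's and those of the minima on both sides, the barrier in electronic energy above the reactant at its lowest located minimum in the gas phase comes to 29.2 kcal/mol at B3LYP-D3(BJ)/def2-SVP, 32.3 kcal/mol at B3LYP/6-31G(d) and 35.4 kcal/mol at M06-2X/6-311+G(d,p).

B: That leaves the energy from ether to aldehyde. Same order again, please.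

A: At the geometry's own level the computed result is a reaction energy in electronic energy between the separate, relaxed molecules of the two sides at B3LYP-D3(BJ)/def2-SVP in the gas phase that comes to -14.2 kcal/mol.

B: Next one.

A: The single points on the two minima yield a reaction energy in electronic energy between the separate, relaxed molecules of the two sides at B3LYP/6-31G(d)//B3LYP-D3(BJ)/def2-SVP in the gas phase that comes to -11.2 kcal/mol.

B: And the third?

A: For the third, the calculation has a reaction energy in electronic energy between the separate, relaxed molecules of the two sides at M06-2X/6-311+G(d,p)//B3LYP-D3(BJ)/def2-SVP in the gas phase that comes to -15.7 kcal/mol.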